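The question is which numbers can be quoted as the barrier of the step `CS[C:8](=[S:3])[O:2][CH2:1]/[CH:4]=[CH:9]/C=O>>CS[C:8]([S:3][C@H:9](C=O)[CH:4]=[CH2:1])=[O:2]`, and what each of them counts.

On the left, C8 carries a methylthio group, is double-bonded to S3 and has its third bond to O2. O2 is joined to the methylene carbon C1, C1 to C4, and C4 by a double bond to C9, which bears the aldehyde group. The sulfur S3 and the carbon C9 thus stand at the two ends of a chain of six atoms: S3, C8, O2, C1, C4, C9. On the right, S3 is bound to C9, and O2 is the carbonyl oxygen on C8. S3-C9 forms and O2-C1 breaks. C8-O2 rises to a double bond and C1-C4 rises to a double bond, while S3-C8 drops to a single bond and C4-C9 drops to a single bond. At the saddle point the reacting atoms form a ring of six atoms, in a boat shape.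

As drawn, from left to right, this step is a [3,3] rearrangement of an O-allylic thiono compound to the S-allylic thiolo compound, drawn as one step.

How high is this saddle point above the reactant? How far does that number move with the kind of energy, and how far with the level of theory? And where does the step end?

The level is ωB97M-V/def2-TZVP//B3LYP-D3(BJ)/def2-SVP in the gas phase, the energies are given in electronic energy and a barrier is counted from the reactant at its lowest located minimum, unless something else is named. For this saddle point the calculation gives a 33.7 kcal/mol barrier at ωB97M-V/def2-TZVP//B3LYP-D3(BJ)/def2-SVP in the gas phase, in electronic energy, above the reactant at its lowest located minimum.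

The kind of energy comes next. Zero-point energy is the vibrational energy that a molecule keeps even in its lowest vibrational state. With this term the climb comes out as a 32.4 kcal/mol barrier at ωB97M-V/def2-TZVP//B3LYP-D3(BJ)/def2-SVP in the gas phase, in electronic energy with zero-point energy, above the reactant at its lowest located minimum. Enthalpy gives a 32.1 kcal/mol barrier at ωB97M-V/def2-TZVP//B3LYP-D3(BJ)/def2-SVP in the gas phase, in enthalpy, above the reactant at its lowest located minimum. Free energy gives a 33.1 kcal/mol barrier at ωB97M-V/def2-TZVP//B3LYP-D3(BJ)/def2-SVP in the gas phase, in free energy (harmonic, 1 atm), above the reactant at its lowest located minimum. The treatment of the low modes enters with a 33.1 kcal/mol barrier at ωB97M-V/def2-TZVP//B3LYP-D3(BJ)/def2-SVP in the gas phase, in free energy (low modes after Grimme, 1 atm), above the reactant at its lowest located minimum. The standard state enters with a 33.1 kcal/mol barrier at ωB97M-V/def2-TZVP//B3LYP-D3(BJ)/def2-SVP in the gas phase, in free energy (low modes after Grimme, 1 M), above the reactant at its lowest located minimum.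

Now the level of theory changes, and the kind of energy returns to the bare electronic one. Keeping the structures of the saddle point and of the minima on both sides as B3LYP-D3(BJ)/def2-SVP gave them, the barrier in electronic energy above the reactant at its lowest located minimum in the gas phase is 26.9 kcal/mol at B3LYP-D3(BJ)/def2-SVP, 26.5 kcal/mol at B3LYP-D3(BJ)/def2-TZVP, 33.6 kcal/mol at M06-2X/6-311+G(d,p) and 33.7 kcal/mol at ωB97M-V/def2-TZVP. Each of the other levels can then be set against the level of the geometry. Set against B3LYP-D3(BJ)/def2-SVP, B3LYP-D3(BJ)/def2-TZVP//B3LYP-D3(BJ)/def2-SVP moves the barrier, counted from the reactant at its lowest located minimum, by 0.4 kcal/mol: the two values count as about the same; both barriers are in electronic energy in the gas phase. For the other functional, set against B3LYP-D3(BJ)/def2-SVP, M06-2X/6-311+G(d,p)//B3LYP-D3(BJ)/def2-SVP raises the barrier, counted from the reactant at its lowest located minimum, by 6.7 kcal/mol; both barriers are in electronic energy in the gas phase.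

Last comes the end of the path. The step shows a -6.0 kcal/mol reaction energy at B3LYP-D3(BJ)/def2-SVP in the gas phase, in electronic energy, between the minima at the two ends of the path. The step also shows a -8.4 kcal/mol reaction energy at ωB97M-V/def2-TZVP//B3LYP-D3(BJ)/def2-SVP in the gas phase, in electronic energy, between the minima at the two ends of the path.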